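Before any calculation, here is what the forecaster saw, and you can look at it the same way: `CC(C)(C(F)(F)F)[C:5]#[CH:3].C[BH:4]C>>CC(C)(C(F)(F)F)/[CH:5]=[CH:3]/[B:4](C)C`. The forecaster thought first of the trifluoromethyl group on the quaternary carbon attached to C5.

What is this step, as drawn? As drawn, from left to right, this step is a hydroboration of an alkyne by a free monomeric borane, boron and hydrogen adding to one side over four centres. Partner A is `[CH:3]#[C:5]C(C)(C)C(F)(F)F`, which bears C3 and C5, and partner B is `C[BH:4]C`, which bears B4 and H4.

Now follow the reasoning. The forecaster expected that group to draw density out of the triple bond through the saturated carbon. That pull should make partner A a poorer match for boron and should raise the barrier somewhat. Against it, the forecaster judged partner B to be a reactive borane and expected a low intrinsic barrier from the preformed complex. The forecaster judged that balancing the two would give a figure for the barrier.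

And the bonds at the saddle point? The forecaster pictured boron meeting the triple bond in a three-centre contact ahead of the hydrogen's move. It reasoned that C3-B4 would be fairly short though still stretched, and that C5-H4 would stay long with the hydrogen only partly across. The forecaster concluded that this mix would make the transition state central.

Now you turn to the calculation. Unless something else is named, an energy here is an electronic energy at ωB97M-V/def2-TZVP on geometries from B3LYP-D3(BJ)/def2-SVP in the gas phase, and a barrier is counted from the complex of the two partners. The search ends at a saddle point with a single imaginary frequency of 256i cm-1, and the path has a single stage.

How high is that saddle point? The barrier in electronic energy above the complex of the two partners in the gas phase, always with the saddle point and the minima on both sides as optimised at B3LYP-D3(BJ)/def2-SVP, comes to 5.1 kcal/mol at B3LYP-D3(BJ)/def2-SVP, 6.0 kcal/mol at B3LYP-D3(BJ)/6-31G(d), 8.1 kcal/mol at B3LYP-D3(BJ)/def2-TZVP, -1.1 kcal/mol at PBE0-D3(BJ)/def2-SVP and 5.6 kcal/mol at ωB97M-V/def2-TZVP. The blind forecast of 10.0 kcal/mol for the barrier in electronic energy above the complex of the two partners at ωB97M-V/def2-TZVP//B3LYP-D3(BJ)/def2-SVP in the gas phase was 4.4 kcal/mol too high.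

What about the step as a whole? Here you have a -47.7 kcal/mol reaction energy in electronic energy between the minima at the two ends of the path at ωB97M-V/def2-TZVP//B3LYP-D3(BJ)/def2-SVP in the gas phase.

Where does the climb come from? Reshaping the partners has its price: the electronic distortion energy of partner B at B3LYP-D3(BJ)/def2-SVP in the gas phase, 19.0 kcal/mol, is larger than that of partner A, 6.2 kcal/mol. Against that price stands an electronic interaction energy of -25.0 kcal/mol between the two distorted partners at the transition state at B3LYP-D3(BJ)/def2-SVP in the gas phase.

Which frontier pairing sits closer? The gap from the HOMO of partner A to the LUMO of partner B at B3LYP-D3(BJ)/def2-SVP, 7.0 eV, is smaller than the gap from the HOMO of partner B to the LUMO of partner A at B3LYP-D3(BJ)/def2-SVP, 9.1 eV. One definition before you read any charge: by bond order is meant the Wiberg bond order in the IAO basis, by charge the IAO charge, at B3LYP-D3(BJ)/def2-SVP. At the saddle point, partner A has given up 0.25 e of charge at the transition state, and partner B has taken up 0.25 e of charge at the transition state.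

Look now at the geometry, beginning with the link from carbon to boron. The optimised structure has a C3-B4 distance of 1.79 Å at the transition state. The forecast of 1.75 Å for C3-B4 was 0.04 Å too short, which counts as a hit.

Turn to the hydrogen arriving on carbon, where the saddle point shows a C5-H4 distance of 1.90 Å. The forecast of 1.55 Å for C5-H4 was 0.35 Å too short.

For comparison, the product end of the path has a C3-B4 distance of 1.56 Å at the product end of the path and a C5-H4 distance of 1.10 Å. Boron's hold on the hydrogen comes next, with a B4-H4 distance of 1.21 Å at the reactant end of the path and a B4-H4 distance of 1.24 Å at the transition state.

What actually moves as the system crosses the saddle point? Of the stretching of the three forming and breaking bonds in the imaginary mode, C5-H4 makes up 81%.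

How far has each bond come, then? C3-B4 has covered 47% of the way to its product bond order at the transition state. Next, C5-H4 has covered 11% of the way to its product bond order. For the link between boron and hydrogen, B4-H4 has covered 19% of the way to its product bond order. In plain bond orders, the structure has a C3-B4 bond order of 0.52 and a C5-H4 bond order of 0.10. Across the set, the three forming and breaking bonds have made 26% of their change in bond order on average.

That leaves the look of the transition state. The blind forecast that the transition state would be central does not hold: the saddle point is early.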